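Take a look at what sits on the reacting atoms of `C/[N:7]=[N+:5](\C)[N-:1]C(=O)C(F)(F)F` and `CS[C:4]#[C:2]C`. The three nitrogens form a chain. N7 at one end carries a methyl group and a double bond to N5. N5 in the middle carries a methyl group as well, along with the formal positive charge. N1 at the other end carries the formal negative charge and the trifluoroacetyl group. Now the partner: C4 and C2 share a triple bond, with the methylthio group on C4 and a methyl group on C2.

What can you do with these two? Each end of the chain can bond to one carbon of the triple bond, and a ring of five atoms closes. There are two ways to pair the ends. Path 1 runs `C/[N:7]=[N+:5](\C)[N-:1]C(=O)C(F)(F)F.CS[C:4]#[C:2]C>>CS[C:4]1=[C:2](C)[N:7](C)[N:5](C)[N:1]1C(=O)C(F)(F)F`, where N7-C2 forms and N1-C4 forms. Path 2 runs `C/[N:7]=[N+:5](\C)[N-:1]C(=O)C(F)(F)F.CS[C:4]#[C:2]C>>CS[C:4]1=[C:2](C)[N:1](C(=O)C(F)(F)F)[N:5](C)[N:7]1C`, where N7-C4 forms and N1-C2 forms. Draw both products and you see what differs: on path 1 the nitrogen with the trifluoroacetyl group stands beside the carbon with sulfur, and on path 2 it stands beside the carbon with the methyl group. In either product N7-N5 drops to a single bond, and C4 and C2 are left sharing a double bond.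

Which pairing should you bet on from the drawing alone? The forecaster reasoned that sulfur donation would push electron density onto C2 and leave C4 electrophilic. It reasoned that N1 would carry the largest share of the occupied frontier orbital and that N7 would best accept electron density. The forecaster argued that the good match would pair C2 with N7 and C4 with N1, and that path 2 would reverse this match. The forecaster expected that path 1 would have the lower barrier.

The setting, unless another is named: electronic energy, ωB97M-V/def2-TZVP//B3LYP-D3(BJ)/def2-SVP, the gas phase, with a barrier measured from the separated molecules. The blind forecast that path 1 would have the lower barrier does not hold: the barrier in electronic energy above the separated molecules at ωB97M-V/def2-TZVP//B3LYP-D3(BJ)/def2-SVP in the gas phase on path 1, 13.3 kcal/mol, and that on path 2, 13.1 kcal/mol, are about the same.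

What do the two transition states look like? In each of them the reacting atoms form a ring of five atoms. Bond orders are Wiberg bond orders in the IAO basis, at B3LYP-D3(BJ)/def2-SVP. With that in hand, start with path 1. N7-C2 at the transition state of path 1, 2.04 Å, is shorter than N1-C4, 2.37 Å. How far have these two bonds come? N7-C2 has covered 33% of the way to its product bond order at the transition state of path 1, and N1-C4 has covered 23% of the way to its product bond order.

Turn now to path 2, with the same two questions. N1-C2 at the transition state of path 2, 2.18 Å, is longer than N7-C4, 2.13 Å. And the progress? N7-C4 has covered 33% of the way to its product bond order at the transition state of path 2, and N1-C2 has covered 30% of the way to its product bond order. N7-C4 and N1-C2 are about equally far along at the transition state of path 2.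

Where do these saddle points sit along their paths? The transition state is early in both paths.

How far apart do the two barriers lie? The barrier in electronic energy above the separated molecules at ωB97M-V/def2-TZVP//B3LYP-D3(BJ)/def2-SVP in the gas phase of path 2 and that of path 1 lie 0.2 kcal/mol apart, which counts as about the same. Path 2 and path 1 lie too close to name a winner.

Now look past the saddle points to the two ring products. The reaction energy in electronic energy between the separate, relaxed molecules of the two sides at ωB97M-V/def2-TZVP//B3LYP-D3(BJ)/def2-SVP in the gas phase on path 1, -61.4 kcal/mol, is higher than that on path 2, -64.3 kcal/mol.

Last, set beside all this the barriers from the method that gave the geometries. The barrier in electronic energy above the separated molecules at B3LYP-D3(BJ)/def2-SVP in the gas phase on path 1, 5.0 kcal/mol, and that on path 2, 5.1 kcal/mol, are about the same.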